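Study notes, starting at the reacting atoms of `C/[N:6]=[C:1](\c1ccc(-c2ccc(F)cc2)cc1)[N:4]=[N+:9]=[N-:5]>>C[n:6]1[c:1](-c2ccc(-c3ccc(F)cc3)cc2)[n:4][n:9][n:5]1`: a methyl group sits on N6, a biaryl group sits on C1, and an azide chain runs from C1 through N4 and N9 to N5. The step drawn here, read from left to right, is an azide-tetrazole ring closure.

The left side is one open-chain molecule. Its biaryl group is a benzene ring that carries a fluorophenyl group at the para position, with the fluorine para as well. N6 is an imine-type nitrogen, drawn double-bonded to C1. The chain is drawn with two double bonds, a formal plus charge on N9 and a formal minus charge on N5.

The right side is also one molecule, a tetrazole: a five-membered ring made of C1 and the four nitrogens N4, N9, N5 and N6. Its drawing carries zero formal charges. The methyl group on N6 and the biaryl group on C1 stand on neighbouring ring atoms.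

One bond is new: N6-N5, which joins the terminal atom of the chain to the imine-type nitrogen and closes the ring. The step breaks zero bonds as drawn. C1-N4, a single bond on the left, gains double-bond character in the ring. N6-C1, N4-N9 and N9-N5, all double bonds on the left, stand as ring bonds on the right, with reduced double-bond character.

Throughout this class one molecule becomes another; for both reaction energies the reactant side's energy is taken off the product side's: a difference between the reactant and the product, each at its lowest located minimum; the level is B3LYP-D3(BJ)/def2-SVP in the gas phase, for geometries and harmonic frequencies too. This step's reaction energy: -18.1 kcal/mol in electronic energy, -16.4 kcal/mol with zero-point energy; the correction is +1.7 kcal/mol. Every vibration keeps some energy even at absolute zero, its zero-point energy; no molecule is gained or lost here, so the correction reflects stiffer or softer vibrations, not more or fewer of them. Over all 14,077 computed steps in which one molecule becomes another, whatever their class, none larger than 26 non-hydrogen atoms, the middle one of the corrections is 0.0 kcal/mol; four in five stay between -0.9 kcal/mol and +1.8 kcal/mol; where no class is known, nothing is added to the electronic reaction energy; keep a margin of 1.8 kcal/mol. In this class by itself 401 steps are counted: a median correction of +1.0 kcal/mol, with four in five from +0.9 kcal/mol to +1.7 kcal/mol; the step told here stands at the upper end of that range. The finer rule puts the reaction energy with zero-point energy of a further step of the class at its electronic reaction energy plus 1.0 kcal/mol, margin 0.7 kcal/mol, that range's farthest reach from its median; it is the correction's spread that the margin measures: how accurate the reaction energy is at this level is another matter. Worked on this step, the rule by the count of molecules keeps -18.1 kcal/mol; computed: -16.4 kcal/mol; 1.7 kcal/mol apart, inside the count's margin of 1.8 kcal/mol. With the class known, -18.1 kcal/mol plus 1.0 kcal/mol comes to -17.1 kcal/mol, which leaves 0.7 kcal/mol to the computed -16.4 kcal/mol, inside the class's margin of 0.7 kcal/mol; here the class's rule comes nearer.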